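Student: How do I work out which bond moves first in this step, and what it costs?

Tutor: Of the bonds this step has to make, which one is out in front at the transition state? Start from the drawing: `[CH2:2]=[S+:8][O-:3].C[C:5]#[C:9]c1ccccn1>>C[C:5]1=[C:9](c2ccccn2)[O:3][S:8][CH2:2]1`. Partner A is `[CH2:2]=[S+:8][O-:3]`, which bears C2, O3 and S8, and partner B is `C[C:5]#[C:9]c1ccccn1`, which bears C5 and C9. The step drawn here, read from left to right, is a 1,3-dipolar cycloaddition of a sulfine (a thiocarbonyl oxide) to an alkyne.

Read the left side slowly. C2 is a methylene end, double-bonded to S8, and S8 carries O3, with the formal plus charge on sulfur and the formal minus charge on oxygen. In partner B, C5 and C9 share a triple bond; C5 carries a methyl group and C9 a pyridine ring. The product is a five-membered ring of C2, C5, C9, O3 and S8. Two bonds form, C2-C5 and O3-C9, while C2-S8 drops to a single bond and C5-C9 ends up drawn double.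

Now the open questions. Does the path stop at an intermediate on the way? Does O3 reach the ring-bearing C9 at the same pace as C2 reaches C5?

The path has a single stage. The saddle point has 2.07 Å for C2-C5 and 2.49 Å for O3-C9 at the transition state. The same two bonds end with C2-C5 at 1.52 Å at the product end of the path and O3-C9 at 1.37 Å. To measure progress, note that by bond order is meant the Wiberg bond order in the IAO basis, by charge the IAO charge. C2-C5 has covered 41% of the way to its product bond order at the transition state, and O3-C9 has covered 18% of the way to its product bond order. Along the path O3-C9 lags behind C2-C5. In the motion across the saddle point, of the stretching of the two forming bonds in the imaginary mode, C2-C5 makes up 90%. This is an early transition state.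

How high is the climb? Unless something else is named, an energy here is an electronic energy at B3LYP-D3(BJ)/def2-SVP in the gas phase, and a barrier is counted from the complex of the two partners. For this step the calculation finds a barrier in electronic energy above the complex of the two partners at B3LYP-D3(BJ)/def2-SVP in the gas phase that comes to 19.9 kcal/mol.

Which partner gives electrons in this encounter? The gap from the HOMO of partner A to the LUMO of partner B, 6.0 eV, is larger than the gap from the HOMO of partner B to the LUMO of partner A, 4.2 eV.

And what does bending each partner into shape cost? The electronic distortion energy of partner A at B3LYP-D3(BJ)/def2-SVP in the gas phase, 12.1 kcal/mol, is larger than that of partner B, 10.8 kcal/mol. The contact between the bent partners brings an electronic interaction energy of -10.6 kcal/mol between the two distorted partners at the transition state at B3LYP-D3(BJ)/def2-SVP in the gas phase.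

Where does the step end? It comes with a -58.1 kcal/mol reaction energy in electronic energy between the minima at the two ends of the path at B3LYP-D3(BJ)/def2-SVP in the gas phase. The def2-SVP basis is too small for the bonds of oxidised sulfur. With the geometries unchanged, a better level, ωB97M-V/def2-TZVP, gives this step a barrier of 27.0 kcal/mol and a reaction energy of -47.7 kcal/mol.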